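`CC[C@:4]1(c2ccccc2F)[CH2:7][C:1](=O)[O:2]1`

How high is the barrier for this beta-lactone to break up, and what margin should I keep on a further reaction of its class?

Start with the groups at the atoms that change their bonds. C4 carries an ethyl group and a phenyl ring with a fluorine atom on the ring carbon next to the point of attachment, and C4 is a stereocentre as drawn. Beside it stands C7, a methylene group with two hydrogens and no other substituent. C1 carries an exocyclic carbonyl oxygen, and O2 links C1 to C4. The ring of the molecule is four-membered, with C4, C7, C1 and O2 as its members.

The step as drawn is `CC[C@:4]1(c2ccccc2F)[CH2:7][C:1](=O)[O:2]1>>CC[C:4](c1ccccc1F)=[O:2].O=[C:1]=[CH2:7]`.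

The step drawn here, read from left to right, is a [2+2] cycloreversion of a beta-lactone to a ketene and a carbonyl compound.

The left side holds one molecule, and the right side holds two: the carbonyl compound `CC[C:4](=[O:2])c1ccccc1F` and the ketene `[CH2:7]=[C:1]=O`. Two ring bonds break, C7-C4 and O2-C1. These two bonds share no atom. The other two ring bonds are C7-C1 and C4-O2, and each rises to a double bond. The ethyl group and the fluorinated phenyl ring take part in no bond change.

What is new in the products is that pair of double bonds. C4 is now a carbonyl carbon bearing O2, the ethyl group and the fluorinated phenyl ring, and it is a stereocentre no longer. C1 keeps its exocyclic oxygen and is now the middle carbon of the ketene, with C7 as its methylene end.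

B3LYP-D3(BJ)/def2-SVP, gas phase, for energies, geometries and harmonic frequencies alike; in this class one molecule passes through the saddle point, and both barriers count from the reactant at its lowest located minimum.

The energy that vibrations keep at absolute zero, the zero-point energy, differs between starting point and saddle point: that difference is added.

In electronic energy 49.3 kcal/mol, with zero-point energy 46.5 kcal/mol: this reaction's correction comes to -2.8 kcal/mol.

Four in five of 166 counted reactions of the class show a correction from -3.5 kcal/mol to -2.6 kcal/mol, median -3.0 kcal/mol.

What to try on a further reaction of the class: take off 3.0 kcal/mol, allow a margin of 0.5 kcal/mol; at least four cases in five stayed inside that.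

49.3 kcal/mol less 3.0 kcal/mol leaves 46.3 kcal/mol; computed: 46.5 kcal/mol; the gap, 0.2 kcal/mol, lies inside the margin.

How often such an estimate holds was counted on some computed cases of the class; for further cases it may hold less often.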